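How far does the barrier of this step depend on the kind of calculation behind it, and what should I allow for on the next step of its kind?

Let us begin with the drawn reaction, where two hydroxyl groups sit on one reacting carbon and two amino groups sit on the other: `O[C:6](O)=[O:9].N[C:7](N)=[NH:8]>>N[C:7]1(N)[O:9][C:6](O)(O)[NH:8]1`. A carbon-nitrogen bond forms, a carbon-oxygen bond forms, a carbon-nitrogen double bond becomes a single bond and a carbon-oxygen double bond becomes a single bond: this pattern the step shares with the other members of its class, steps that start from two molecules, all from a public data set, all recomputed alike. The class takes in which changing bonds share an atom and leaves out all else in a structure; in size the members go up to 9 non-hydrogen atoms.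

Now take the molecules one at a time. The first is carbonic acid, `O[C:6](O)=[O:9]`: C6 carries its two hydroxyl groups and a double bond to O9. The second is guanidine, `N[C:7](N)=[NH:8]`: C7 carries its two amino groups and a double bond to N8, and N8 bears one hydrogen. Each molecule brings one double bond to the step, and the two are joined crosswise, the carbon of one to the heteroatom of the other. Between N8 and the carbon of carbonic acid, C6-N8 forms as a new bond. Between O9 and the carbon of guanidine, O9-C7 forms as a new bond. C6-O9 drops to a single bond, and C7-N8 drops to a single bond. The product, `N[C:7]1(N)[O:9][C:6](O)(O)[NH:8]1`, holds a new ring in which C6 and C7 are linked through N8 on one side and through O9 on the other.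

Counted from the separated molecules: electronic energies, gas phase, geometries from B3LYP-D3(BJ)/def2-SVP throughout. Between B3LYP-D3(BJ)/def2-SVP and ωB97M-V/def2-TZVP this step's barrier moves by +1.9 kcal/mol: from 27.7 kcal/mol to 29.6 kcal/mol. Among the 88 steps of its class computed alike the median move is +1.0 kcal/mol; between -0.4 kcal/mol and +2.4 kcal/mol lie eight of ten: this step lies inside that span. The class's median move, +1.0 kcal/mol, is smaller than the allowance, so it is the allowance that counts; take the barrier at B3LYP-D3(BJ)/def2-SVP of a next step computed alike and add the median of its class; the barrier at ωB97M-V/def2-TZVP should lie within 1.4 kcal/mol of that: it held in eight of ten or more of these steps. Taken as it is, this step's barrier at B3LYP-D3(BJ)/def2-SVP misses the one at ωB97M-V/def2-TZVP by 1.9 kcal/mol; with the median added the sum reads 28.7 kcal/mol and misses by 0.9 kcal/mol: within the allowance. This step is one of the 88 steps counted.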